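I start with what is drawn. The amino member is `C=[C:1]([C:7](C)=O)/[C:9](C)=[N:8]/N`. The methyl member is `C=[C:1]([C:7](C)=O)/[C:9](C)=[N:8]/C`. In both, C1 carries an acetyl group through C7, a methylene end, and C9. C9 carries a methyl group and a double bond to N8. The one thing that changes is the group on N8: an amino group or a methyl group.

Where does that sit? N8 is a reacting atom. C7-N8 forms. C7-C1 breaks. The acetyl group moves from carbon to nitrogen, and the reacting atoms C1, C7, N8 and C9 make a ring of four atoms at the transition state. For the amino member the whole step is `C=[C:1]([C:7](C)=O)/[C:9](C)=[N:8]/N>>C=[C:1]=[C:9](C)[N:8](N)[C:7](C)=O`. The changed group stands directly on the atom that takes up the new bond.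

What would one expect from that? The forecaster reasoned that the step is an attack of the N8 lone pair on the carbonyl carbon. It reasoned that a second lone pair next to the attacking one should push that pair up in energy and make N8 the better nucleophile. The forecaster thought that the methyl group would offer nothing of this kind. It expected the amino member to reach the transition state more easily, by a small margin.

Now I need energies. For everything that comes, the level is ωB97M-V/def2-TZVP//B3LYP-D3(BJ)/def2-SVP in the gas phase and the energies are given in electronic energy, unless something else is named; a barrier is counted from the minimum at the reactant end of the path. On the order of the two barriers: the blind forecast that the amino member would have the lower barrier does not hold: the barrier in electronic energy above the minimum at the reactant end of the path at ωB97M-V/def2-TZVP//B3LYP-D3(BJ)/def2-SVP in the gas phase for the methyl member, 45.7 kcal/mol, is lower than that for the amino member, 51.6 kcal/mol. From one member to the other, the barrier in electronic energy above the minimum at the reactant end of the path at ωB97M-V/def2-TZVP//B3LYP-D3(BJ)/def2-SVP in the gas phase of the amino member lies 5.9 kcal/mol above that of the methyl member. On the size of the gap: the blind forecast of 2.0 kcal/mol for the gap by which the amino member would lie below the other, both barriers taken in electronic energy above the minimum at the reactant end of the path at ωB97M-V/def2-TZVP//B3LYP-D3(BJ)/def2-SVP in the gas phase, came out 7.9 kcal/mol too large.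

Next I look at the two transition states. The bond to ask about is C7-N8, then C7-C1. A word on terms: by bond order is meant the Wiberg bond order in the IAO basis, at B3LYP-D3(BJ)/def2-SVP. The calculation finds that the two members are about the same in the C7-N8 distance, the C7-C1 distance, the share of its change in bond order that C7-N8 has made and the share of its change in bond order that C7-C1 has made, all at the transition state.

Where does the step end? The products differ again only at N8, which now bears the acetyl group. According to the calculation, the reaction energy in electronic energy between the minima at the two ends of the path at ωB97M-V/def2-TZVP//B3LYP-D3(BJ)/def2-SVP in the gas phase for the methyl member, 5.1 kcal/mol, is lower than that for the amino member, 11.2 kcal/mol.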